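Two bonds have to be made in `CO/[C:3]([CH:8]=[CH2:9])=[CH:2]\COC/[CH:5]=[CH:4]/OC>>CO[C:3]1=[CH:8][CH2:9][C@@H:4](OC)[C@@H:5]2COC[C@H:2]12`: C9-C4 and C2-C5. The drawing shows nothing torn apart, and the remaining changes are changes of bond order. C9-C8, C3-C2 and C4-C5 each drop to a single bond, while C8-C3 rises to a double bond.

What do the structures say about the new skeleton? In the reactant, the four carbons C9, C8, C3 and C2 stand in a chain with a double bond at each end of it, and C3 carries a methoxy group. C4 carries the second methoxy group. An ether link, two methylene carbons around one oxygen, ties C2 to C5. The product as drawn has a six-membered carbon ring and a five-membered ring holding that oxygen, and the two rings share C2-C5.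

The step drawn here, read from left to right, is an intramolecular Diels-Alder reaction.

Where does the saddle point come from? Its geometry and the minima on both sides were optimised at B3LYP-D3(BJ)/def2-SVP, and at this saddle point the ring fusion is cis. Each of the remaining levels is a single point on those geometries.

How high is the barrier at the geometry's own level? What follows is electronic energy at B3LYP-D3(BJ)/def2-SVP in the gas phase wherever nothing else is named, with each barrier counted from the reactant at its lowest located minimum. On that footing, the step has a barrier in electronic energy above the reactant at its lowest located minimum at B3LYP-D3(BJ)/def2-SVP in the gas phase that comes to 27.2 kcal/mol.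

What do the single points give for this saddle point? The series opens with a barrier in electronic energy above the reactant at its lowest located minimum at B3LYP/6-31G(d)//B3LYP-D3(BJ)/def2-SVP in the gas phase that comes to 33.8 kcal/mol. Next stands a barrier in electronic energy above the reactant at its lowest located minimum at M06-2X/6-31G(d)//B3LYP-D3(BJ)/def2-SVP in the gas phase that comes to 29.9 kcal/mol. The companion level with the other basis set brings a barrier in electronic energy above the reactant at its lowest located minimum at M06-2X/6-311+G(d,p)//B3LYP-D3(BJ)/def2-SVP in the gas phase that comes to 30.9 kcal/mol. The series closes with a barrier in electronic energy above the reactant at its lowest located minimum at PBE0-D3(BJ)/def2-TZVP//B3LYP-D3(BJ)/def2-SVP in the gas phase that comes to 26.5 kcal/mol.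

What separates the open-chain reactant from the two-ring product? The geometry's own level assigns the step a -38.2 kcal/mol reaction energy in electronic energy between the separate, relaxed molecules of the two sides at B3LYP-D3(BJ)/def2-SVP in the gas phase. The single points, taken in the same order, open with a -34.7 kcal/mol reaction energy in electronic energy between the separate, relaxed molecules of the two sides at B3LYP/6-31G(d)//B3LYP-D3(BJ)/def2-SVP in the gas phase. Next stands a -44.2 kcal/mol reaction energy in electronic energy between the separate, relaxed molecules of the two sides at M06-2X/6-31G(d)//B3LYP-D3(BJ)/def2-SVP in the gas phase. Its companion brings a -41.0 kcal/mol reaction energy in electronic energy between the separate, relaxed molecules of the two sides at M06-2X/6-311+G(d,p)//B3LYP-D3(BJ)/def2-SVP in the gas phase. The series closes with a -44.8 kcal/mol reaction energy in electronic energy between the separate, relaxed molecules of the two sides at PBE0-D3(BJ)/def2-TZVP//B3LYP-D3(BJ)/def2-SVP in the gas phase.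

How far does each barrier lie from the one at the geometry's own level? Set against B3LYP-D3(BJ)/def2-SVP, B3LYP/6-31G(d)//B3LYP-D3(BJ)/def2-SVP raises the barrier, counted from the reactant at its lowest located minimum, by 6.6 kcal/mol, both in electronic energy in the gas phase. Next, set against B3LYP-D3(BJ)/def2-SVP, M06-2X/6-31G(d)//B3LYP-D3(BJ)/def2-SVP raises the barrier, counted from the reactant at its lowest located minimum, by 2.6 kcal/mol, both in electronic energy in the gas phase. Then, set against B3LYP-D3(BJ)/def2-SVP, M06-2X/6-311+G(d,p)//B3LYP-D3(BJ)/def2-SVP raises the barrier, counted from the reactant at its lowest located minimum, by 3.7 kcal/mol, both in electronic energy in the gas phase. And for the remaining level, set against B3LYP-D3(BJ)/def2-SVP, PBE0-D3(BJ)/def2-TZVP//B3LYP-D3(BJ)/def2-SVP moves the barrier, counted from the reactant at its lowest located minimum, by 0.7 kcal/mol, which counts as about the same, both in electronic energy in the gas phase.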